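In `CC(C)O[CH2:6][C:9](=[O:4])[N-:7][Cl:8]` the carbonyl carbon C9 carries the methylene carbon C6 and the negatively charged nitrogen N7. C6 bears the oxygen of an isopropoxy group, and N7 bears the chlorine Cl8. The step is drawn as `CC(C)O[CH2:6][C:9](=[O:4])[N-:7][Cl:8]>>CC(C)O[CH2:6][N:7]=[C:9]=[O:4].[Cl-:8]`. The step drawn here, read from left to right, is a Hofmann rearrangement of an N-haloamide anion to an isocyanate and a halide ion. Across the arrow, C6-N7 forms, and C6-C9 and N7-Cl8 break, so C6 passes from C9 to N7 and Cl8 leaves as a chloride ion. C9-N7 rises to a double bond, and C9 ends between N7 and O4.

How high is the barrier of this step? Which kind of energy does that number refer to, and from which point is it counted? The level here is ωB97M-V/def2-TZVP//B3LYP-D3(BJ)/ma-def2-SVP (with p functions on hydrogen) in a conductor-like polarizable continuum model of water and the kind of energy electronic energy, save where another is named; a barrier is measured from the reactant at its lowest located minimum; the geometries were optimised in that medium too. On this convention the calculation finds a 20.1 kcal/mol barrier in electronic energy above the reactant at its lowest located minimum at ωB97M-V/def2-TZVP//B3LYP-D3(BJ)/ma-def2-SVP (with p functions on hydrogen) in a conductor-like polarizable continuum model of water.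

Now the kinds of energy, one after the other. Zero-point energy enters next, and the step shows an 18.4 kcal/mol barrier in electronic energy with zero-point energy above the reactant at its lowest located minimum at ωB97M-V/def2-TZVP//B3LYP-D3(BJ)/ma-def2-SVP (with p functions on hydrogen) in a conductor-like polarizable continuum model of water. The enthalpy of the same saddle point comes out as an 18.7 kcal/mol barrier in enthalpy above the reactant at its lowest located minimum at ωB97M-V/def2-TZVP//B3LYP-D3(BJ)/ma-def2-SVP (with p functions on hydrogen) in a conductor-like polarizable continuum model of water. For free energy, the step carries a 17.8 kcal/mol barrier in free energy (harmonic, 1 atm) above the reactant at its lowest located minimum at ωB97M-V/def2-TZVP//B3LYP-D3(BJ)/ma-def2-SVP (with p functions on hydrogen) in a conductor-like polarizable continuum model of water. Beside it stands a shift of the same kind: at B3LYP-D3(BJ)/ma-def2-SVP (with p functions on hydrogen) in a conductor-like polarizable continuum model of water, free energy (harmonic, 1 atm) in place of electronic energy lowers the barrier, counted from the reactant at its lowest located minimum, by 2.3 kcal/mol. The treatment of low modes is a separate choice, and with it the computed step has a 17.9 kcal/mol barrier in free energy (low modes after Grimme, 1 atm) above the reactant at its lowest located minimum at ωB97M-V/def2-TZVP//B3LYP-D3(BJ)/ma-def2-SVP (with p functions on hydrogen) in a conductor-like polarizable continuum model of water.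

The standard state of a free energy is the reference concentration or pressure to which each dissolved species is referred. The harmonic treatment at the other standard state shows a 17.8 kcal/mol barrier in free energy (harmonic, 1 M) above the reactant at its lowest located minimum at ωB97M-V/def2-TZVP//B3LYP-D3(BJ)/ma-def2-SVP (with p functions on hydrogen) in a conductor-like polarizable continuum model of water. The low-mode treatment at that state shows a 17.9 kcal/mol barrier in free energy (low modes after Grimme, 1 M) above the reactant at its lowest located minimum at ωB97M-V/def2-TZVP//B3LYP-D3(BJ)/ma-def2-SVP (with p functions on hydrogen) in a conductor-like polarizable continuum model of water.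

From where is the barrier counted? The reactant at its lowest located minimum is one starting point, and the minimum at the reactant end of the path is a starting point of its own. The same saddle point also carries a 20.1 kcal/mol barrier in electronic energy above the minimum at the reactant end of the path at ωB97M-V/def2-TZVP//B3LYP-D3(BJ)/ma-def2-SVP (with p functions on hydrogen) in a conductor-like polarizable continuum model of water.

Where does the step lead? The step ends with a -40.5 kcal/mol reaction energy in electronic energy between the minima at the two ends of the path at ωB97M-V/def2-TZVP//B3LYP-D3(BJ)/ma-def2-SVP (with p functions on hydrogen) in a conductor-like polarizable continuum model of water. The path also has a -47.0 kcal/mol reaction energy in electronic energy between the minima at the two ends of the path at B3LYP-D3(BJ)/ma-def2-SVP (with p functions on hydrogen) in a conductor-like polarizable continuum model of water.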